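What does it do to this ring migration if the side group on the ring is methoxycarbonyloxy in one molecule and methoxycarbonyl in the other?

There is one change between the two structures, `C/[N:9]=[C:1](\C)[O:7][c:5]1cccc(OC(=O)OC)c1` and `C/[N:9]=[C:1](\C)[O:7][c:5]1cccc(C(=O)OC)c1`. In the methoxycarbonyloxy member the side group is joined to the ring through an oxygen atom, and in the methoxycarbonyl member it is joined directly through its carbonyl carbon. Everything else is identical, including the methyl group on C1 and the methyl group on N9.

Now let us find where that change sits. The step itself is `COC(=O)Oc1ccc[c:5]([O:7]/[C:1](C)=[N:9]/C)c1>>COC(=O)Oc1ccc[c:5]([N:9](C)[C:1](C)=[O:7])c1`. The ring carbon C5 exchanges O7 for N9: C5-N9 forms and C5-O7 breaks, while O7-C1 rises to a double bond and C1-N9 drops to a single bond. The side group stands on none of these atoms and on no neighbour of a reacting atom other than a plain ring carbon. It is attached two ring bonds away from the carbon that exchanges its partner, and it gains and loses no bond of its own in the step.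

That leaves three open questions. Does a change at this distance reach the barrier? Does it reach the two bonds at C5? Does it reach the place where the step ends?

Take the energies first, and note the convention: barriers are counted from the reactant at its lowest located minimum; unless something else is named they are given in electronic energy, in the gas phase, at ωB97M-V/def2-TZVP//B3LYP-D3(BJ)/def2-SVP. In the calculation, from the methoxycarbonyl member to the methoxycarbonyloxy member the barrier in electronic energy above the reactant at its lowest located minimum at ωB97M-V/def2-TZVP//B3LYP-D3(BJ)/def2-SVP in the gas phase goes down by 1.8 kcal/mol, from 40.4 kcal/mol to 38.6 kcal/mol.

Next comes the transition state of each member, looking at C5-N9, the new bond at the ring, and then at C5-O7, the old one. A word on terms: by bond order is meant the Wiberg bond order in the IAO basis, at B3LYP-D3(BJ)/def2-SVP. How long are these two bonds at the saddle point, how far have they come, and how evenly do they change? The two members are about the same in the C5-N9 distance, the C5-O7 distance, the mean share of their change in bond order that the two forming and breaking bonds have made and the synchronicity, all at the transition state. And where on the path does the saddle point stand? Here the transition state is central in both members.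

Where does the step end? For the finished products, the reaction energy in electronic energy between the separate, relaxed molecules of the two sides at ωB97M-V/def2-TZVP//B3LYP-D3(BJ)/def2-SVP in the gas phase for the methoxycarbonyl member, -19.3 kcal/mol, is higher than that for the methoxycarbonyloxy member, -21.4 kcal/mol.

Finally, for the method that produced the geometries, the barrier in electronic energy above the reactant at its lowest located minimum at B3LYP-D3(BJ)/def2-SVP in the gas phase for the methoxycarbonyl member, 40.0 kcal/mol, and that for the methoxycarbonyloxy member, 39.5 kcal/mol, are about the same.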